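`Clc1ccccc1[C:8]#[N+:1][O-:6].CS[CH:7]=[CH2:4]`

Let us take this one slowly, and you keep your eyes on the atoms. Start with the ring in which the bonds change: C8, N1, O6, C4 and C7, five atoms that close up at the transition state. Three of them come from the first molecule, `Clc1ccccc1[C:8]#[N+:1][O-:6]`. There C8 carries the chlorophenyl group and is drawn with a triple bond to N1, N1 bears a formal positive charge, and O6 at the end bears a formal negative charge. The other two come from the second molecule, `CS[CH:7]=[CH2:4]`, where C7 carries the methylthio group and C4 is the methylene end of the double bond.

What has to happen? Read it off the product, `CS[C@@H:7]1[C:8](c2ccccc2Cl)=[N:1][O:6][CH2:4]1`. C8-C7 forms, and O6-C4 forms. C8-N1 drops to a double bond. C7-C4 drops to a single bond. The product ring is a five-membered ring, with the methylthio group on the carbon next to the one that holds the chlorophenyl group.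

Now the open questions. Where on the path does the transition state lie? How high is the climb? And how does each of the two new bonds come along on the way?

Two conventions, so that you know what you are reading. On energies: unless something else is named, an energy here is an electronic energy at B3LYP-D3(BJ)/def2-SVP in the gas phase, and a barrier is counted from the complex of the two partners. On bonds: the bond orders are of Wiberg's kind, in the IAO basis.

We begin at the reactant end and look at the two gaps that must close, the one between C8 and C7 and the one between O6 and C4. In the calculation, 1% into the stretch of the path in which the bonds change, the electronic energy at B3LYP-D3(BJ)/def2-SVP in the gas phase stands at 13.0 kcal/mol above the complex of the two partners; C8-C7 is 2.61 Å long (bond order 0.05), O6-C4 is 2.56 Å long (0.05).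

Next you want the top of the path. Where is it? According to the computed path, the transition state lies at 38% of the stretch of the path in which the bonds change. As a verdict on that position, judged by how far the bond changes have come, the transition state is early. How high is it? The path's own level yields a barrier of 20.7 kcal/mol in electronic energy above the complex of the two partners at B3LYP-D3(BJ)/def2-SVP in the gas phase. On the same geometries, a second level of theory returns a barrier of 23.1 kcal/mol in electronic energy above the complex of the two partners at ωB97M-V/def2-TZVP//B3LYP-D3(BJ)/def2-SVP in the gas phase.

What about the pace of each new bond? For the carbon-carbon bond, C8-C7 reaches half of its change at 50% of the stretch of the path in which the bonds change. For the oxygen-carbon bond, O6-C4 reaches half of its change at 55% of that stretch. Does the path pause anywhere between? On that count, the path runs in one stage.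

Finally, walk on past the top toward the product end and look once again at the same two distances, and at where the energy stands against the starting complex. At this place, 76% into the stretch of the path in which the bonds change, the electronic energy at B3LYP-D3(BJ)/def2-SVP in the gas phase stands at 0.2 kcal/mol below the complex of the two partners; C8-C7 is 1.78 Å long (bond order 0.82), O6-C4 is 1.85 Å long (0.70).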